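`C/[N:2]=[C:6](\C)[CH-:3][N+:1]#[C:7]C1CC1`

Which bonds have to be made and broken among N1, N2, C3, C6 and C7 in `C/[N:2]=[C:6](\C)[CH-:3][N+:1]#[C:7]C1CC1>>C[n:2]1[c:6](C)[cH:3][n:1][c:7]1C1CC1`? As drawn, from left to right, this step is a ring closure of a C-imidoyl nitrile ylide to an imidazole.

One bond forms, C7-N2, and the drawn structures mark no bond as broken. Three further bonds change their order: C3-C6, C6-N2 and C7-N1.

What stands at these atoms in the reactant? In `C/[N:2]=[C:6](\C)[CH-:3][N+:1]#[C:7]C1CC1` the five labelled atoms form an open chain. N2 carries a methyl group and is joined by a double bond to C6. C6 carries a second methyl group and is bonded to C3. C3 carries one hydrogen and the formal negative charge, and it is bonded to N1. N1 carries the formal positive charge and is joined by a triple bond to C7. C7 carries a cyclopropyl ring. N2 and C7 stand at the two ends of the chain.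

What becomes of the three bonds that change their order? Written with localised bonds in the product, C3-C6 rises to a double bond. C6-N2 drops to a single bond. C7-N1 drops from a triple bond to a double bond.

What is new in `C[c:6]1[cH:3][n:1][c:7](C2CC2)[n:2]1C`? It has a five-membered ring, closed by C7-N2. N2 is now bonded to C6, C7 and its methyl group, C7 bears both ring nitrogens and the cyclopropyl ring, and no atom carries a formal charge.

Gas phase, electronic energies, barriers from the reactant at its lowest located minimum; the geometries come from B3LYP-D3(BJ)/def2-SVP. This step's barrier is 2.8 kcal/mol at M06-2X/def2-TZVP and 1.4 kcal/mol at ωB97M-V/def2-TZVP: it moves by -1.4 kcal/mol. The 42 steps of its class computed alike show -1.4 kcal/mol in the median for that change, eight of ten between -1.8 kcal/mol and +0.9 kcal/mol: this step lies inside that span. For a next step of this class computed alike: add the class's median to the barrier at M06-2X/def2-TZVP and allow for 2.3 kcal/mol: in eight of ten or more of these steps the sum lay that near the barrier at ωB97M-V/def2-TZVP. For this step too the sum came within the allowance: 1.4 kcal/mol, 0.0 kcal/mol from its barrier at ωB97M-V/def2-TZVP; taken as it is, the barrier at M06-2X/def2-TZVP misses that at ωB97M-V/def2-TZVP by 1.4 kcal/mol; this step is one of the 42 steps counted.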